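On the left of `C=C[C:3](C(=O)OC)=[N+:5]=[N-:7].N#C[C:8]#[C:2]C#N>>C=C[C@:3]1(C(=O)OC)[N:5]=[N:7][C:2](C#N)=[C:8]1C#N`, the diazo carbon C3 bears a vinyl group and a methyl ester group, and the alkyne carbons C8 and C2 each bear a cyano group. The step drawn here, read from left to right, is a 1,3-dipolar cycloaddition of a diazo compound to an alkyne. The diazo compound carries a chain of three atoms, C3, N5 and N7, drawn with a double bond from C3 to N5 and a double bond from N5 to N7; N5 has a formal positive charge and N7 a formal negative charge. Its partner, dicyanoacetylene, holds C8 and C2 in a triple bond and has no formal charge on any atom. The right side shows a single molecule that contains every atom of both reactants. Two bonds form, C3-C8 and N7-C2. C3-N5 drops to a single bond, and C8-C2 drops to a double bond. The new ring has five atoms, in the sequence C3, N5, N7, C2, C8, and it holds a double bond between its two nitrogens. The formal charges on N5 and N7 are gone on this side. C3 now has four single bonds, to N5, to C8, to the vinyl carbon and to the ester carbon, and it is drawn as a stereocentre with one defined configuration. A reaction energy is the difference between the separate, relaxed molecules of the two sides; the geometries come from B3LYP-D3(BJ)/def2-SVP and stay the same at both levels; the comparison is of electronic energies in the gas phase. This step's reaction energy reads -35.5 kcal/mol at M06-2X/def2-TZVP and -42.9 kcal/mol at ωB97M-V/def2-TZVP: a shift of -7.4 kcal/mol. Over 479 counted steps of this class, the shift has its median at -5.3 kcal/mol; -6.2 kcal/mol to -4.4 kcal/mol holds eight of ten; this step is among those counted and lies under that span. For a further step of this class, take 5.3 kcal/mol off its reaction energy at M06-2X/def2-TZVP to estimate the one at ωB97M-V/def2-TZVP, give or take 0.9 kcal/mol (how far the span above reaches from its median); such a margin covers the move from one level to the other and says nothing of the error left at the second. On this step: -35.5 kcal/mol less 5.3 kcal/mol gives -40.8 kcal/mol; the calculation at ωB97M-V/def2-TZVP has -42.9 kcal/mol; 2.1 kcal/mol apart, outside the margin.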